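In `O=C1CC[N+:6](=[CH2:5])[N-:1]1.COCC[C:3]#[CH:8]>>COCC[C:3]1=[CH:8][N:1]2C(=O)CC[N:6]2[CH2:5]1` two bonds have to be made, C5-C3 and N1-C8. As drawn, C5-N6 drops to a single bond, and C3-C8, a triple bond on the left, is a double bond on the right. As drawn, from left to right, this step is a 1,3-dipolar cycloaddition of an azomethine imine to an alkyne.

The left-hand partner, `[CH2:5]=[N+:6]1CCC(=O)[N-:1]1`, is a five-membered ring with a carbonyl group and two adjacent ring nitrogens. Its formal charges stand on these nitrogens: N6 carries the positive charge and the double bond to the methylene carbon C5, and N1 carries the negative charge and a bond to the carbonyl carbon. C5, N6 and N1 are linked in a chain, and the two ends of that chain, C5 and N1, are the atoms that take up the new bonds. The other partner, `[CH:8]#[C:3]CCOC`, is a terminal alkyne: C8 carries a hydrogen, and C3 carries a chain of two methylene groups that ends in a methoxy group. C5 is joined to C3 and N1 to C8, so a new ring closes through C3, C8, N1, N6 and C5. The product, `COCC[C:3]1=[CH:8][N:1]2C(=O)CC[N:6]2[CH2:5]1`, has two five-membered rings that share a nitrogen-nitrogen bond. On the right, C8 still carries its hydrogen and C3 still carries the methoxy-bearing chain, and the carbonyl group stays on N1.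

For what happens along the path, the level is B3LYP-D3(BJ)/def2-SVP in the gas phase, the energies are given in electronic energy and a barrier is counted from the complex of the two partners, unless something else is named. Bond orders are Wiberg bond orders in the IAO basis. The atoms to watch are C5 and C3 on one side, N1 and C8 on the other. For these four atoms, at 1% of the stretch of the path in which the bonds change, the electronic energy at B3LYP-D3(BJ)/def2-SVP in the gas phase is 10.3 kcal/mol above the complex of the two partners, with C5-C3 at 2.74 Å (bond order 0.05), N1-C8 at 2.57 Å (0.06).

How high is the barrier? The calculation finds a 17.5 kcal/mol barrier at B3LYP-D3(BJ)/def2-SVP in the gas phase, in electronic energy, above the complex of the two partners. Beside it stands a 19.4 kcal/mol barrier at ωB97M-V/def2-TZVP//B3LYP-D3(BJ)/def2-SVP in the gas phase, in electronic energy, above the complex of the two partners.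

Where does the transition state lie? Judged by how far the bond changes have come at the transition state, 29% on average (under 40% early, over 60% late), the transition state is early; the per cent of the stretch says where it lies on the way, which is another measure. Along the path the bonds change in one stage. 39% of the stretch of the path in which the bonds change lies before the transition state.

Next come C5, C3, N1 and C8 again: at 39% of the stretch of the path in which the bonds change, the electronic energy at B3LYP-D3(BJ)/def2-SVP in the gas phase is 17.5 kcal/mol above the complex of the two partners, with C5-C3 at 2.21 Å (bond order 0.33), N1-C8 at 2.23 Å (0.28). The point at 39% of that stretch is not the path's end: its energy stands 66.3 kcal/mol above the minimum at the product end of the path. For the step as a whole the calculation gives a -48.8 kcal/mol reaction energy at B3LYP-D3(BJ)/def2-SVP in the gas phase, in electronic energy, between the minima at the two ends of the path.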